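`[CH:5]#[N+:1][CH2-:4].CC[C:3]1=[CH:2]CCCC1>>CC[C@@:3]12CCCC[C@@H:2]1[CH2:4][N:1]=[CH:5]2`

`[CH:5]#[N+:1][CH2-:4].FC(F)(F)[C:3]1=[CH:2]CCCC1>>FC(F)(F)[C@:3]12CCCC[C@H:2]1[CH2:4][N:1]=[CH:5]2`

The two reactions drawn here belong to one class: read from left to right, each is a 1,3-dipolar cycloaddition of a nitrile ylide to an alkene.

Same in both: the nitrile ylide. Its chain runs C5, N1, C4; C5 carries one hydrogen, N1 bears the positive charge, and C4 is a methylene end with the negative charge. Also the same in both: a six-membered carbon ring with one double bond, between C3 and C2, and C2 carries a hydrogen. Two bonds form, C5-C3 and C4-C2, and nothing breaks as drawn. C3-C2 drops to a single bond. The ylide's carbon-nitrogen triple bond is drawn as a double bond in the product, and the formal charges are gone.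

Now the one thing that differs: the group on C3. The ethyl member has an ethyl group there, the trifluoromethyl member a trifluoromethyl group. The changed group sits directly on a reacting atom, the carbon that takes the new bond to C5.

Each product is bicyclic: a five-membered ring with one nitrogen, fused to the six-membered carbon ring. Going round the new ring: C3, C5, N1, C4, C2. In both products C3 is bonded to four carbons: the group's carbon, C5, C2 and a ring methylene. C2 keeps its hydrogen.

The energies at both levels rest on the geometries optimised at B3LYP-D3(BJ)/def2-SVP; the zero of both barriers is the separated molecules; every barrier below is an electronic energy in the gas phase; which barrier is the lower is said only for gaps over 1.0 kcal/mol.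

The barriers at B3LYP/def2-SVP are 20.0 kcal/mol for the ethyl member and 13.9 kcal/mol for the trifluoromethyl member; between the two lies a gap of 6.1 kcal/mol, the trifluoromethyl member being the lower.

At B3LYP-D3(BJ)/def2-SVP the barrier is 11.0 kcal/mol for the ethyl member and 5.6 kcal/mol for the trifluoromethyl member: the trifluoromethyl member has the lower barrier, by 5.4 kcal/mol.

From B3LYP/def2-SVP to B3LYP-D3(BJ)/def2-SVP the ethyl member's barrier moves by -9.0 kcal/mol and the trifluoromethyl member's by -8.3 kcal/mol; the gap, the trifluoromethyl member's barrier less the ethyl member's, goes from -6.1 kcal/mol to -5.4 kcal/mol: a move of 0.7 kcal/mol.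

Over 128 counted pairs, made of 130 reactions of this class, 7.5 kcal/mol is the median size of a barrier's move and 0.5 kcal/mol that of a gap's; eight of ten gaps move by 1.2 kcal/mol or less; where the gap is called at B3LYP/def2-SVP, in 90 pairs, the order holds at B3LYP-D3(BJ)/def2-SVP in 79, turns in none and is too close to call in 11; this pair is one of those counted.

If a further pair of this class is in question, the gap at B3LYP/def2-SVP stands for the gap at B3LYP-D3(BJ)/def2-SVP, give or take 1.2 kcal/mol in eight cases of ten; against a gap's 0.5 kcal/mol, a barrier's own median move is 7.5 kcal/mol: twice as much or more; how true either level is lies outside these numbers.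

The gap of this pair moves by 0.7 kcal/mol, which lies within the 1.2 kcal/mol that covers eight cases of ten; the pair's order holds: the trifluoromethyl member has the lower barrier at B3LYP/def2-SVP and at B3LYP-D3(BJ)/def2-SVP.

How often such an estimate holds was counted on some computed cases of the class; for further cases it may hold less often.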